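Start with what sits on the reacting atoms in `O=c1o[cH:3][cH:4][cH:7][cH:2]1.CC(C)/[CH:1]=[CH:9]/C>>CC(C)[C@@H:1]1[C@H:2]2C(=O)O[C@H:3]([CH:4]=[CH:7]2)[C@H:9]1C`: C3 carries the ring oxygen, C2 the ring carbonyl carbon, C1 an isopropyl group and C9 a methyl group, and each of these four carbons also has one hydrogen. The step drawn here, read from left to right, is a Diels-Alder reaction of a 2-pyrone with an alkene. Left side, two molecules: the pyrone, a ring of six atoms with a lactone unit and two ring double bonds, and an open-chain alkene, drawn trans, with one alkyl group on each end of its double bond. Right side, one molecule: a bicyclic lactone. Two bonds form, C2-C1 and C3-C9. No bond breaks. C2 and C3 are the bridgeheads of the product. One bridge is the carbonyl carbon plus the ring oxygen, another is C7 and C4, and the third is C1 and C9. On the old ring, C4-C3 drops to a single bond and C2-C7 drops to a single bond, while C7-C4 rises to a double bond. C1-C9 drops to a single bond too. Note for later: the product is drawn with defined stereocentres at C1, C2, C3 and C9.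

Electronic energies in the gas phase are used throughout; the two levels differ in how the energy is computed, not in the structures: the geometries are those of B3LYP-D3(BJ)/def2-SVP; reaction energies are differences between the separate, relaxed molecules of the two sides. From B3LYP-D3(BJ)/def2-SVP to ωB97M-V/def2-TZVP this step's reaction energy goes from -25.2 kcal/mol to -30.5 kcal/mol; the shift is -5.3 kcal/mol. In this class, with 317 steps counted, the median shift is -5.2 kcal/mol, with eight of ten between -6.4 kcal/mol and -4.2 kcal/mol; this step is among those counted and lies inside that span. On a further step of the class, the reaction energy at ωB97M-V/def2-TZVP is estimated as the one at B3LYP-D3(BJ)/def2-SVP less 5.2 kcal/mol; 1.2 kcal/mol is the margin, that span's farthest reach from its median; such a margin covers the move from one level to the other and says nothing of the error left at the second. This step by the rule: -25.2 kcal/mol less 5.2 kcal/mol comes to -30.4 kcal/mol; the calculation at ωB97M-V/def2-TZVP has -30.5 kcal/mol; the difference, 0.1 kcal/mol, is inside the margin.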